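On paper the reaction is `[CH2:5]1[N:7](/N=N/c2cc(c(c(OC)c2)OC)OC)CCOC1.c1cccc2C([N:6]([O:8])C(c21)=O)=O>>O(c1c(c(cc(c1)/N=N/[N:7]1[CH:5]COCC1)OC)OC)C.[OH:8][N:6]1C(c2c(cccc2)C1=O)=O`. The substrate has a trimethoxyphenyl ring on an azo link, and that link ends at N7 of a morpholine ring. C5 is a ring carbon bonded to N7, and it carries H5. The phthalimide oxyl has O8 on N6, and N6 stands between the two carbonyl groups of the imide. In the product the former H5 sits on O8, and C5 is a carbon radical next to N7. C5-H5 breaks and H5-O8 forms.

In kind, the step is a hydrogen atom transfer to the phthalimide N-oxyl radical.

The forecaster was shown the drawings, the bonds that change, the method and the questions, and no number. The forecaster reasoned that the new oxygen-hydrogen bond should be only moderately strong, and that the step should come out close to thermoneutral. The forecaster thought the lone pair on N7 should weaken C5-H5 by stabilising the developing carbon radical. It reasoned that delocalisation of this lone pair into the azo unit would make the help weaker than in a simple tertiary amine. It reasoned that the ring oxygen should withdraw slightly and reduce the help a little. The forecaster expected some charge transfer from the electron-rich aryl triazene to the electron-poor oxyl, which should assist the transfer. The forecaster concluded that this polar help and the near-thermoneutral balance should set the height of the barrier. The forecaster pictured a nearly symmetric transition state. It reasoned that the intrinsically shorter oxygen-hydrogen bond should leave H5-O8 slightly shorter than C5-H5 there.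

Behind both geometries and energies stands OrbMol v2, a neural network potential. The potential was trained to match ωB97M-V/def2-TZVPD. The electronic energies were corrected by a small network trained on like steps at the potential's target DFT level. Gas-phase electronic energy is meant, counted from the partners' complex.

The transfer of H5 to O8 faces an activation barrier of 22.4 kcal/mol. The blind forecast of 11.0 kcal/mol for the barrier lies 11.4 kcal/mol under the calculated value. The energy balance of this step shows an energy change of 7.0 kcal/mol between the minima at either end, the products lying together as one complex. At this level, and counted between these complexes, the step is more uphill than the forecaster's near-thermoneutral guess. The barrier starts from a single conformer and arrangement of the partners, and a lower one is not ruled out.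

Now the structures behind those energies. The morpholine ring answers with an N7-C5 length of 1.46 Å at the path's reactant end, N7-C5 measuring 1.39 Å at the transition state and N7-C5 measuring 1.33 Å at the product end. The imide side answers with N6-O8 measuring 1.25 Å at the reactant end of the path, N6-O8 measuring 1.33 Å at the saddle point and N6-O8 measuring 1.36 Å at the product end of the path.

That brings us to the hydrogen itself. On the carbon side the computation shows C5-H5 of length 1.10 Å at the path's start, against C5-H5 measuring 1.32 Å at the saddle. The forecast of 1.30 Å for C5-H5 is 0.02 Å shorter than the calculated value. On the oxygen side the optimised structures pair H5-O8 measuring 0.99 Å in the path's last minimum with H5-O8 measuring 1.23 Å in the transition structure. The guess of 1.22 Å for H5-O8 is 0.01 Å shorter than the calculated value. The electronic energies hold no zero-point energy, and a hydrogen moves in this step. The drawing leaves out a hydrogen bond from the former H5 to an azo nitrogen (two bonds from N7), present at the end.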